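`[CH2:4]=[N+:5]=[N-:8].CN(C)C(=O)[C:7]1=[CH:6]CCC1`

Two bonds have to be made, C4-C7 and N8-C6, and neither is there yet in the drawing: `[CH2:4]=[N+:5]=[N-:8].CN(C)C(=O)[C:7]1=[CH:6]CCC1>>CN(C)C(=O)[C@:7]12CCC[C@H:6]1[N:8]=[N:5][CH2:4]2`. The step drawn here, read from left to right, is a 1,3-dipolar cycloaddition of a diazo compound to an alkene. Take nothing on trust, and check the labels against the drawn structures. In `[CH2:4]=[N+:5]=[N-:8]`, C4 is the methylene carbon, N5 the central nitrogen with the formal positive charge, and N8 the terminal nitrogen with the formal negative charge. C4 and N8 are thus the two ends of the chain of three atoms C4, N5, N8. In `CN(C)C(=O)[C:7]1=[CH:6]CCC1`, a ring of five carbons holds one double bond, C7-C6. C7 carries the dimethylamide group through its carbonyl carbon, and C6 carries one hydrogen.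

Now the other side of the arrow, `CN(C)C(=O)[C@:7]12CCC[C@H:6]1[N:8]=[N:5][CH2:4]2`. C4 is joined to C7 there, N8 is joined to C6, and N5 stays bonded to N8. A new ring of five atoms runs through C4, N5, N8, C6 and C7. That ring shares C7-C6 with the carbon ring, so the drawn molecule has two fused rings. C7-C6 drops to a single bond. C4-N5 drops to a single bond. No atom leaves either molecule, so everything drawn on the left is still there on the right.

A drawing leaves the energies and distances open, and those are what a sceptic asks for. Unless something else is named, an energy here is an electronic energy at B3LYP-D3(BJ)/def2-SVP in the gas phase and a barrier is counted from the complex of the two partners. By bond order is meant the Wiberg bond order in the IAO basis, by charge the IAO charge.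

Take the pair C4 and C7 and the pair N8 and C6: how far apart do they stand at a point on the climb, and how high is the energy there? 26% of the way along the stretch of the path in which the bonds change, the electronic energy at B3LYP-D3(BJ)/def2-SVP in the gas phase lies 19.6 kcal/mol above the complex of the two partners; C4-C7 measures 2.40 Å (bond order 0.18), N8-C6 measures 2.41 Å (0.16). Where, on that stretch, does the transition state lie? 40% of the stretch of the path in which the bonds change lies before the transition state. And how far have the bond changes come at that saddle point? Judged by how far the bond changes have come at the transition state, 33% on average (under 40% early, over 60% late), the transition state is early; the per cent of the stretch says where it lies on the way, which is another measure. The path runs in one stage.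

What does the climb to that transition state cost? The calculation gives a 21.5 kcal/mol barrier in electronic energy above the complex of the two partners at B3LYP-D3(BJ)/def2-SVP in the gas phase. Beside it stands a 22.8 kcal/mol barrier in electronic energy above the complex of the two partners at ωB97M-V/def2-TZVP//B3LYP-D3(BJ)/def2-SVP in the gas phase.

What has become of C4-C7 and N8-C6 beyond the transition state? 76% of the way along the stretch of the path in which the bonds change, the electronic energy at B3LYP-D3(BJ)/def2-SVP in the gas phase lies 1.5 kcal/mol above the complex of the two partners; C4-C7 measures 1.77 Å (bond order 0.84), N8-C6 measures 1.94 Å (0.72). The path goes on beyond the point at 76% of that stretch: the energy there is still 25.3 kcal/mol above the minimum at the product end of the path. The calculation finds a reaction energy that comes to -23.8 kcal/mol in electronic energy between the minima at the two ends of the path at B3LYP-D3(BJ)/def2-SVP in the gas phase. This step's reaction energy is better taken from ωB97M-V/def2-TZVP, which on the same geometries gives -32.0 kcal/mol.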